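Which bonds have to be made and broken in `COC[C@@H:7]1[C:2](=O)[C:9](C)=[C:1]1C>>COC/[CH:7]=[C:1](\C)[C:9](C)=[C:2]=O`? Read it with me. C2-C7 breaks, and the four-membered ring of the drawn reactant opens. No new bond joins two atoms that were apart. C1-C7 rises to a double bond. C2-C9 rises to a double bond as well, and C2 keeps its double bond to oxygen. C9-C1 drops to a single bond. The methoxymethyl group stays on C7, and a methyl group stays on each of C1 and C9.

The step drawn here, read from left to right, is an electrocyclic ring opening of a cyclobutenone to a vinylketene.

What do you want to know about this step? How high is the barrier, what is the reaction energy, and how far do those two numbers differ from level to level? Keep those questions open for now.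

You also need to know where the structures come from. The saddle point and the minima on both sides were optimised at B3LYP-D3(BJ)/def2-SVP in the gas phase, and every other level you meet here is a single point on those geometries. Unless something else is named, an energy here is an electronic energy at B3LYP-D3(BJ)/def2-SVP in the gas phase, and a barrier is counted from the reactant at its lowest located minimum.

So start where the geometries were made. Our starting number is a barrier in electronic energy above the reactant at its lowest located minimum at B3LYP-D3(BJ)/def2-SVP in the gas phase that comes to 28.2 kcal/mol. The two sides of the step are separated by a reaction energy in electronic energy between the separate, relaxed molecules of the two sides at B3LYP-D3(BJ)/def2-SVP in the gas phase that comes to 4.1 kcal/mol.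

Which level comes next? Take the one that shares its functional name: the calculation has a barrier in electronic energy above the reactant at its lowest located minimum at B3LYP/6-31G(d)//B3LYP-D3(BJ)/def2-SVP in the gas phase that comes to 28.8 kcal/mol. For the step as a whole you read a reaction energy in electronic energy between the separate, relaxed molecules of the two sides at B3LYP/6-31G(d)//B3LYP-D3(BJ)/def2-SVP in the gas phase that comes to 5.3 kcal/mol. And the shift against our starting number? In electronic energy in the gas phase, the change from B3LYP-D3(BJ)/def2-SVP to B3LYP/6-31G(d)//B3LYP-D3(BJ)/def2-SVP moves the barrier, counted from the reactant at its lowest located minimum, by 0.7 kcal/mol, which counts as about the same.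

Three levels remain, and their names share one basis set, so you can take them one functional after another. The first of them places the saddle point at a barrier in electronic energy above the reactant at its lowest located minimum at PBE0-D3(BJ)/def2-TZVP//B3LYP-D3(BJ)/def2-SVP in the gas phase that comes to 29.5 kcal/mol. Across the whole step you find a reaction energy in electronic energy between the separate, relaxed molecules of the two sides at PBE0-D3(BJ)/def2-TZVP//B3LYP-D3(BJ)/def2-SVP in the gas phase that comes to 6.1 kcal/mol. What is the shift this time? In electronic energy in the gas phase, the change from B3LYP-D3(BJ)/def2-SVP to PBE0-D3(BJ)/def2-TZVP//B3LYP-D3(BJ)/def2-SVP raises the barrier, counted from the reactant at its lowest located minimum, by 1.4 kcal/mol.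

Next in line, the answer to the barrier question is a barrier in electronic energy above the reactant at its lowest located minimum at M06-2X/def2-TZVP//B3LYP-D3(BJ)/def2-SVP in the gas phase that comes to 30.0 kcal/mol. The two sides now stand apart by a reaction energy in electronic energy between the separate, relaxed molecules of the two sides at M06-2X/def2-TZVP//B3LYP-D3(BJ)/def2-SVP in the gas phase that comes to 2.3 kcal/mol. And the shift? In electronic energy in the gas phase, the change from B3LYP-D3(BJ)/def2-SVP to M06-2X/def2-TZVP//B3LYP-D3(BJ)/def2-SVP raises the barrier, counted from the reactant at its lowest located minimum, by 1.8 kcal/mol.

That leaves one more, and for the saddle point you get a barrier in electronic energy above the reactant at its lowest located minimum at ωB97X-D/def2-TZVP//B3LYP-D3(BJ)/def2-SVP in the gas phase that comes to 31.7 kcal/mol. The step as a whole comes with a reaction energy in electronic energy between the separate, relaxed molecules of the two sides at ωB97X-D/def2-TZVP//B3LYP-D3(BJ)/def2-SVP in the gas phase that comes to 6.1 kcal/mol. One last look at the shift against our starting number: in electronic energy in the gas phase, the change from B3LYP-D3(BJ)/def2-SVP to ωB97X-D/def2-TZVP//B3LYP-D3(BJ)/def2-SVP raises the barrier, counted from the reactant at its lowest located minimum, by 3.6 kcal/mol.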